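Notes to self on the cycloaddition of `C[Si](C)(C)[CH:6]=[N+:8]=[N-:7]` to `C[C:4]1=[CH:9]C1`, giving `C[Si](C)(C)[C@@H:6]1[N:8]=[N:7][C@H:9]2C[C@@:4]12C`.

Bonds to be made: C6-C4 forms and N7-C9 forms. Nothing is cut outright. In the drawings, C4-C9 drops to a single bond and C6-N8 drops to a single bond, while N8 and N7 stay joined by a double bond in the product. Who is who: C6 is the carbon of the diazo compound that carries the trimethylsilyl group, N8 is the middle nitrogen, N7 the terminal one. C4 is the ring carbon of the cyclopropene that carries the methyl group, C9 its neighbour across the double bond, bearing a hydrogen. The silyl-bearing carbon therefore ends up next to the methyl-bearing carbon. The product keeps the three-membered ring and has a new five-membered ring fused to it along C4-C9. The reacting atoms C6, N8, N7, C9 and C4 form a ring of five atoms at the transition state.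

Questions to carry along the path. Where do the atoms of the two new bonds stand at the reactant end of the stretch, and what is the energy there? Where on the stretch does the transition state lie, and how high is it? Do the bond changes come in one go or in separate phases? How far has each of the two new bonds come at the top? And what does the molecule look like on the product side?

Conventions, once: the bond orders are of Wiberg's kind, in the IAO basis, and what follows is electronic energy at B3LYP-D3(BJ)/def2-SVP in the gas phase wherever nothing else is named, with each barrier counted from the complex of the two partners.

Start at the reactant end and look at the two gaps, from C6 across to C4 and from N7 across to C9. In the calculation, at 2% of the stretch of the path in which the bonds change the electronic energy at B3LYP-D3(BJ)/def2-SVP in the gas phase is 7.7 kcal/mol above the complex of the two partners, with C6-C4 at 2.70 Å (bond order 0.06), N7-C9 at 2.60 Å (0.06).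

Next thing to locate is the top. Computed, the transition state comes at 34% of the stretch of the path in which the bonds change, and judged by how far the bond changes have come, the transition state is early. At the saddle point itself the two new bonds are the thing to compare: at the transition state, C6-C4 and N7-C9 are about equally far along. The height of that point comes out as a barrier in electronic energy above the complex of the two partners at B3LYP-D3(BJ)/def2-SVP in the gas phase that comes to 15.5 kcal/mol. A single point on the same geometry yields a barrier in electronic energy above the complex of the two partners at ωB97M-V/def2-TZVP//B3LYP-D3(BJ)/def2-SVP in the gas phase that comes to 18.3 kcal/mol.

On the question of phases, along the path the bonds change in one stage. The midpoints of the two new bonds can be noted as well: C6-C4 is half changed at 47% of the stretch of the path in which the bonds change, and N7-C9 is half changed at 52% of that stretch.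

Now go past the top to the product side and look again at the same two distances, with their bond orders and the energy alongside. The five-membered ring is the thing to watch here, and at 74% of the stretch of the path in which the bonds change the electronic energy at B3LYP-D3(BJ)/def2-SVP in the gas phase is 10.5 kcal/mol below the complex of the two partners, with C6-C4 at 1.82 Å (bond order 0.84), N7-C9 at 1.89 Å (0.75).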